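On seeing `Clc1cccc([C:8]#[N+:6][O-:3])c1.C[C:9]#[C:5]Br>>C[c:9]1[c:8](-c2cccc(Cl)c2)[n:6][o:3][c:5]1Br`, the forecaster reasoned that C8 and O3 should add across the triple bond between C9 and C5 in a single move.

As drawn, from left to right, this step is a 1,3-dipolar cycloaddition of a nitrile oxide to an alkyne.

Partner A is `[O-:3][N+:6]#[C:8]c1cccc(Cl)c1`, which bears O3, N6 and C8, and partner B is `C[C:9]#[C:5]Br`, which bears C5 and C9.

What does the drawing itself show? In partner A, C8 carries the chlorinated benzene ring and is joined by a triple bond to N6. N6 bears a positive formal charge and O3 a negative one. In partner B, a triple bond joins C9, which carries the methyl group, to C5, which carries the bromine. The product is `C[c:9]1[c:8](-c2cccc(Cl)c2)[n:6][o:3][c:5]1Br`, a five-membered ring of O3, N6, C8, C9 and C5. Its new bonds are C8-C9 and O3-C5. Two bonds form and none breaks, and each substituent stays on the atom that bore it.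

What would somebody expect from these structures alone? The forecaster mistook C8 for the more nucleophilic end of partner A, which in a nitrile oxide is the oxygen. From that premise it reasoned that C8 should attack C9, while the oxygen end should lag behind. The forecaster concluded that the carbon-carbon bond should be noticeably shorter than the carbon-oxygen bond at the saddle point. The forecaster judged the chlorine of the ring on C8 too remote to change this picture much.

The forecaster expected the ring product to be strongly stabilized and the step to be quite exothermic. The forecaster inferred an early transition state with both forming bonds still long. The forecaster reasoned that the bromine on C5 should slightly deactivate the triple bond and put the barrier a bit higher. The forecaster expected the binding in the complex of the two partners to add to the climb.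

How long are the two forming bonds at the saddle point? The optimised structure has a C8-C9 distance of 2.27 Å at the transition state.

The forecast of 2.20 Å for C8-C9 was 0.07 Å too short, which counts as a hit.

The same structure has an O3-C5 distance of 2.30 Å.

The forecast of 2.42 Å for O3-C5 was 0.12 Å too long, which counts as a hit.

What scale do these distances have? The closed ring supplies it, with a C8-C9 distance of 1.44 Å at the product end of the path and an O3-C5 distance of 1.34 Å.

Is there any intermediate on the way to that ring? The path has a single stage, and its saddle point has a single imaginary frequency of 439i cm-1. Within that motion, of the stretching of the two forming bonds in the imaginary mode, C8-C9 makes up 64%, and of the stretching of the two forming bonds in the imaginary mode, O3-C5 makes up 36%.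

What do the bond orders say about the same point? The charges are IAO charges and the bond orders are of Wiberg's kind, in the IAO basis, at B3LYP-D3(BJ)/def2-SVP. On this count the saddle point has C8-C9 with a bond order of 0.24 at the transition state and O3-C5 with a bond order of 0.20. The bonds inside the two partners stand beside them, with N6-O3 with a bond order of 1.43, C8-N6 with a bond order of 2.10 and C9-C5 with a bond order of 2.50.

How far have the forming bonds come? C8-C9 stands at 20% of its change in bond order, and O3-C5 stands at 18% of its change in bond order. The two forming bonds have made 19% of their change in bond order on average, and the calculation adds a synchronicity of 0.93 at the transition state. At the transition state, C8-C9 and O3-C5 are about equally far along.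

Where on the path does that put the saddle point? The blind forecast that the transition state would be early holds: the saddle point is early.

Which pairing of frontier orbitals has the narrower gap? The gap from the HOMO of partner B to the LUMO of partner A at B3LYP-D3(BJ)/def2-SVP, 5.1 eV, is smaller than the gap from the HOMO of partner A to the LUMO of partner B at B3LYP-D3(BJ)/def2-SVP, 7.0 eV.

What remains is the energy. The level is ωB97M-V/def2-TZVP//B3LYP-D3(BJ)/def2-SVP in the gas phase, the energies are given in electronic energy and a barrier is counted from the complex of the two partners, unless something else is named. Between the two ends of the path the calculation places a reaction energy of -80.7 kcal/mol between the minima at the two ends of the path, in electronic energy at ωB97M-V/def2-TZVP//B3LYP-D3(BJ)/def2-SVP in the gas phase.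

What does it cost to bring the partners into shape? Partner A needs 17.3 kcal/mol of electronic energy to distort partner A into its transition-state shape at B3LYP-D3(BJ)/def2-SVP in the gas phase. Partner B needs 9.8 kcal/mol of electronic energy to distort partner B into its transition-state shape at B3LYP-D3(BJ)/def2-SVP in the gas phase. Against these costs stands an electronic interaction energy of -12.8 kcal/mol between the two distorted partners at the transition state at B3LYP-D3(BJ)/def2-SVP in the gas phase.

How high is the climb, then? One reading of it is a 14.4 kcal/mol barrier above the separated molecules, in electronic energy at B3LYP-D3(BJ)/def2-SVP in the gas phase. The other reading is a 22.6 kcal/mol barrier above the complex of the two partners, in electronic energy at ωB97M-V/def2-TZVP//B3LYP-D3(BJ)/def2-SVP in the gas phase. The blind forecast of 16.0 kcal/mol for the barrier in electronic energy above the complex of the two partners at ωB97M-V/def2-TZVP//B3LYP-D3(BJ)/def2-SVP in the gas phase was 6.6 kcal/mol too low.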